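`[CuH:4]<-1<-2(<-[P](C(C)C)(CC[P]1(C(C)C)C(C)C)C(C)C)<-[CH:2](=[CH2:3]2)CO/N=C/[C@H]1CN2C[C@@H]1CC2`

A: Next to Cu4 sit the hydrogen H4, the alkene carbons C2 and C3, and the phosphorus atoms of one chelate ring: `[CuH:4]<-1<-2(<-[P](C(C)C)(CC[P]1(C(C)C)C(C)C)C(C)C)<-[CH:2](=[CH2:3]2)CO/N=C/[C@H]1CN2C[C@@H]1CC2>>[Cu:4]<-1(<-[P](CC[P]1(C(C)C)C(C)C)(C(C)C)C(C)C)[CH2:3][CH2:2]CO/N=C/[C@H]1CN2CC[C@H]1C2`.
B: An arrow shows a ligand atom that lends electrons to the metal, and neighbouring carbons with arrows are held side-on as one unit.
A: H4 then sits directly on the metal, and the alkene is held through both of its carbons. At the start Cu4 bears bis(diisopropylphosphino)ethane.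
B: OrbMol v2 (a neural network potential) supplied structures and energies; the potential was trained to reproduce ωB97M-V/def2-TZVPD, and a small network, taught at that level on copper hydride insertions that leave copper on the inner carbon and on like steps at other metals, but on none that leave copper on the end carbon, corrected both geometries and energies.
A: C3 is the end carbon of the alkene, a methylene, and C2 is the inner carbon, which carries the side chain. That chain ends in an oxime ether on a bridged bicyclic amine with nitrogen at a bridgehead, and none of its atoms touches the metal in the drawing.
B: Which atoms move in the step?
A: As drawn, C2-H4 forms while Cu4-H4 and Cu4-C2 break. In the drawing of the end, the former H4 sits on C2, and Cu4 holds C3 through a single bond, with the phosphorus atoms still in place.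
B: The step is the shift of a hydride from copper to the inner carbon of a bound alkene.
A: Some questions stay open in the drawing. Who chose that direction of addition?
B: The direction of addition was fixed by the drawing and not found by the calculation, and the direction that puts Cu4 on C2 is not covered here.
A: Did any other group get a trial, the oxime ether for one?
B: No other reactive group of the molecule was tested.
A: Which spin state was used?
B: The complex was taken as a singlet throughout.
A: What does the shape look like with the hydrogen in transit?
B: C2-H4 stands at 1.64 Å in the transition structure. At the start Cu4-H4 is 1.59 Å, at the saddle point 1.61 Å.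
A: And the carbons of the alkene?
B: Cu4-C2 moves from 2.13 Å at the start to 2.09 Å in the transition structure. C2-C3 goes from 1.36 Å at the start to 1.43 Å in the transition state.
A: What about the geometry at the end?
B: Bond lengths at the end are left out, as too few were checked.
A: And the energies?
B: Values are gas-phase electronic energy, measured from the first minimum.
A: The step crosses an 8.8 kcal/mol barrier.
B: The barrier rests on a single initial conformer.
A: The step ends 12.0 kcal/mol below its start. The same saddle point gives a barrier of 20.8 kcal/mol for the way back.
B: Electronic energies include no zero-point energy, and a hydrogen moves in this step.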